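How far along its path does the saddle point of this step lie, how does that go with the reaction energy, and where does this step stand among its like?

At the reactant end of the path, before any bond has started to change, there is one molecule, `CC(=O)[C@@]1(C(F)(F)F)CC(=O)O1`. With the reacting atoms labelled, the step as drawn is `CC(=O)[C@@:4]1(C(F)(F)F)[CH2:9][C:8](=O)[O:2]1>>CC(=O)[C:4](C(F)(F)F)=[O:2].O=[C:8]=[CH2:9]`. As drawn, from left to right, this step is a [2+2] cycloreversion of a beta-lactone to a ketene and a carbonyl compound.

The reactant contains a ring of four atoms. Going round it, C4 is bonded to C9, C9 to C8, C8 to O2, and O2 back to C4. C8 is the carbonyl carbon of the lactone: it bears a second oxygen outside the ring, drawn with a double bond, besides the ring oxygen O2. C9 is a methylene carbon, with two hydrogens and no other substituent. C4 carries no hydrogen. Its four bonds go to C9, to O2, to the carbonyl carbon of an acetyl group and to the carbon of a trifluoromethyl group, and it is the one stereocentre of the molecule as drawn. Both substituents of the ring therefore sit on C4, and the acetyl carbonyl stands directly next to that reacting atom.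

At the other end of the path stand two molecules. One is `CC(=O)[C:4](=[O:2])C(F)(F)F`, a diketone that holds C4, O2, the acetyl group and the trifluoromethyl group. The other is `[CH2:9]=[C:8]=O`, the ketene, which holds C8, its oxygen and C9.

Reading from left to right, two bonds of the ring break: C9-C4 and O2-C8. These are opposite sides of the ring, and each of them joins the one fragment to the other. No new bond forms between atoms that were apart. The other two ring bonds stay in place. C9-C8 rises to a double bond and gives the ketene. C4-O2 rises to a double bond and gives the new carbonyl group of the diketone, which stands beside the acetyl carbonyl. C4 then has three neighbours and is no longer a stereocentre.

Energies are electronic, at B3LYP-D3(BJ)/def2-SVP in the gas phase, counted from the minimum at the reactant end of the path; how far a bond has come means the share made of its change in Wiberg bond order between the path's two ends. The step has a barrier of 51.7 kcal/mol and a reaction energy of +33.6 kcal/mol. The saddle point has C9-C4 at 1.74 Å (bond order 0.63) and O2-C8 at 2.40 Å (bond order 0.11). There the two breaking bonds have come 63% of their way on the mean; in its class, 143 steps computed alike, the median is 62% and eight of ten lie between 55% and 68%: this step lies inside that span. Halved at the median of their reaction energies, +25.4 kcal/mol, these steps show a median of 57% at the saddle points of the less uphill half and of 65% in the other half: in this class the bonds have come less far at the saddle points of the less uphill steps; this step is of the more uphill half. Three classes computed alike, in the order of their median reaction energies, each with that median and with the median of how far the bonds have come at its saddle points: a 1,3-dipolar cycloaddition of an azomethine imine to an alkyne, 57 steps: -58.7 kcal/mol, 24%; a 1,3-dipolar cycloaddition of an azimine to an alkene, 45 steps: -26.9 kcal/mol, 39%; this step's class, 143 steps: +25.4 kcal/mol, 62%. Eight of ten or more of the steps of this step's class keep within 7 points of its median; allow for as much on a next step of the class; less far the less uphill that next step is.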